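`COC(OC)[C@@H:9](C)[OH:7].C[CH:1]=[O:8]>>COC(OC)[C:9](C)=[O:7].C[CH2:1][OH:8]`

`COC[C@H:9](C)[OH:7].C[CH:1]=[O:8]>>COC[C:9](C)=[O:7].C[CH2:1][OH:8]`

The pair shown is made of two reactions of a single class: each time, from left to right as drawn, an uncatalysed transfer of two hydrogens from an alcohol to a carbonyl group.

The single change between the two structures lies in the group on C9: the dimethoxymethyl member carries two methoxy groups on the carbon bonded to C9, and in the methoxymethyl member a hydrogen replaces one of them. On the left-hand side of each reaction stand a secondary alcohol and acetaldehyde. C9 of the alcohol bears O7, H9, a methyl group and the changed group, with H7 on O7; the acetaldehyde holds the carbonyl pair C1 and O8. On the right-hand side stand a ketone, with C9 as its carbonyl carbon, and ethanol, with C1 as its methylene carbon and O8 as its hydroxyl oxygen. The right-hand side has two new bonds, H9-C1 and H7-O8. Two bonds of the left-hand side are gone, H9-C9 and O7-H7. C9-O7 rises to a double bond, and C1-O8 drops to a single bond. On both sides the changed group stands directly on C9, an atom whose bonds change, and next to O7. Its methoxy oxygens stand further off, with one carbon between them and C9.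

Which member has the lower, that is the more negative, reaction energy is said only for differences above 1.0 kcal/mol; neither the kind of energy nor the level changes: each number is an electronic reaction energy at B3LYP-D3(BJ)/def2-SVP; the four numbers rest on the structures optimised in the gas phase; both reaction energies are defined alike: the difference between the separate, relaxed molecules of the two sides, with the left-hand side subtracted.

In the gas phase the reaction energy of the dimethoxymethyl member is 1.1 kcal/mol and that of the methoxymethyl member 0.5 kcal/mol; neither is named as the lower, since 0.6 kcal/mol is too close to call.

In a conductor-like polarizable continuum model of acetonitrile, 1.5 kcal/mol is computed as the reaction energy of the dimethoxymethyl member, -0.3 kcal/mol as that of the methoxymethyl member; the difference comes to 1.8 kcal/mol, and the lower value belongs to the methoxymethyl member.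

The difference, the methoxymethyl member's reaction energy less the dimethoxymethyl member's, is itself a reaction energy: that of a formal exchange, the methoxymethyl member's reaction run forwards and the dimethoxymethyl member's run backwards.

The dimethoxymethyl member's reaction energy shifts by +0.4 kcal/mol between the gas phase and the conductor-like model of acetonitrile; the methoxymethyl member's shifts by -0.8 kcal/mol; that takes the difference from -0.6 kcal/mol to -1.8 kcal/mol: a change of 1.2 kcal/mol.

For this class the count runs over 242 pairs, which draw on 215 reactions: one reaction energy shifts by 0.8 kcal/mol and a pair's difference by 0.5 kcal/mol (median sizes); in eight pairs out of ten the difference changes by 1.1 kcal/mol at most; for the 153 pairs that can be ranked in the gas phase, the ranking in the conductor-like model of acetonitrile is the same in 143, reversed in none and too close to call in 10; this pair is one of the pairs counted for the class.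

In the case of one more pair from this class, the difference in the conductor-like model of acetonitrile can be put equal to the one in the gas phase, a rule that is off by 1.1 kcal/mol or less eight times out of ten; the ranking is kept in 143 of 153 ranked pairs; one reaction energy alone shifts by 0.8 kcal/mol in the median, more than the 0.5 kcal/mol of a difference but short of double; the accuracy of the continuum model is not what these counts test.

The rule, applied to this pair, misses by 1.2 kcal/mol, outside the 1.1 kcal/mol allowed; no ranking can be given in the gas phase; in the conductor-like model of acetonitrile the methoxymethyl member is the lower.

How often such an estimate holds was counted on some computed cases of the class; for further cases it may hold less often.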